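`C/[CH:8]=[N+:5](/C)[O-:4].C[C:6]#[CH:1]>>C[C@H:8]1[N:5](C)[O:4][C:6](C)=[CH:1]1`

`C/[N+:5]([O-:4])=[CH:8]/c1ccc(F)cc1.C[C:6]#[CH:1]>>C[N:5]1[O:4][C:6](C)=[CH:1][C@H:8]1c1ccc(F)cc1`

Taken from left to right as drawn, the one reaction is a 1,3-dipolar cycloaddition of a nitrone to an alkyne and so is the other.

One group separates the two reactions: the methyl member has a methyl group on C8, and the 4-fluorophenyl member has a 4-fluorophenyl group on that same carbon. In the 4-fluorophenyl group, one ring carbon is bonded to C8, and the fluorine stands on the ring carbon opposite it. C8 is itself one of the atoms whose bonds change, and the varied group sits directly on it on both sides of each reaction. On the left-hand side of each reaction stand two separate molecules. One is the nitrone, with a double bond C8-N5, a positive charge on N5 and a negative charge on O4; N5 also carries a methyl group. The other is the alkyne, with a triple bond C1-C6, a hydrogen on C1 and a methyl group on C6. On the right-hand side stands one neutral molecule, a five-membered ring of C8, N5, O4, C6 and C1. It has two bonds that the left-hand side lacks: C8-C1 and O4-C6. C8-N5 drops to a single bond, and C1-C6 drops to a double bond. Both formal charges are gone.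

Reaction energies are ranked with their signs, the more negative being the lower, and not ranked at 1.0 kcal/mol or less apart; either member's reaction energy is a difference between the separate, relaxed molecules of the two sides: right-hand side less left-hand side; the same structures, those optimised in the gas phase, are used in both media; what is compared throughout is the electronic reaction energy at B3LYP-D3(BJ)/def2-SVP.

In the gas phase the methyl member shows a reaction energy of -48.8 kcal/mol, the 4-fluorophenyl member one of -44.2 kcal/mol: a difference of 4.6 kcal/mol, and the methyl member lies lower.

For the reaction energy in a conductor-like polarizable continuum model of acetonitrile the calculation returns -43.0 kcal/mol for the methyl member and -38.8 kcal/mol for the 4-fluorophenyl member: the methyl member is lower in reaction energy by 4.2 kcal/mol.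

Run the 4-fluorophenyl member's reaction forwards and the methyl member's backwards, on paper: the energy of that exchange is the 4-fluorophenyl member's reaction energy less the methyl member's.

As the medium changes, the methyl member's reaction energy shifts by +5.8 kcal/mol, the 4-fluorophenyl member's by +5.4 kcal/mol: the difference goes from +4.6 kcal/mol to +4.2 kcal/mol, a change of 0.4 kcal/mol.

For 301 pairs from 307 reactions of the class, by size, reaction energies shift by 5.4 kcal/mol in the median and differences change by 0.4 kcal/mol; eight in ten differences change by no more than 1.0 kcal/mol; a lower member can be named in the gas phase in 193 pairs: in the conductor-like model of acetonitrile the same member is lower in 174, the other in none, and the call is too close in 19; this pair is part of that count.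

On a further pair from this class, take the difference as it stands in the gas phase and use that value in the conductor-like model of acetonitrile: eight pairs out of ten stay within 1.0 kcal/mol; in 174 of the 193 ranked pairs the lower member stays the same; the 0.4 kcal/mol of a difference compares with 5.4 kcal/mol for a reaction energy on its own: at least double; the 1.0 kcal/mol reflects how the differences scatter, not how accurate the continuum model is.

Carried over unchanged, this pair's difference would be off by 0.4 kcal/mol, within the 1.0 kcal/mol allowed; in the gas phase as in the conductor-like model of acetonitrile, the lower reaction energy belongs to the methyl member.

How often such an estimate holds was counted on some computed cases of the class; for further cases it may hold less often.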